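`C[C@H:3]1[CH:4]=[C:7](c2cccc(C#N)c2)[CH2:9][S:8]1(=O)=O`

C3-S8 and C9-S8 are the bonds I have to break in `C[C@H:3]1[CH:4]=[C:7](c2cccc(C#N)c2)[CH2:9][S:8]1(=O)=O>>C/[CH:3]=[CH:4]/[C:7](c1cccc(C#N)c1)=[CH2:9].O=[S:8]=O`. Two bonds break, both at S8. No new bond joins atoms that stood apart. Then the carbon skeleton. C3-C4 rises to a double bond. C7-C9 rises to a double bond. C4-C7 drops to a single bond. That makes five entries on my list.

Now I read the reactant. It is a five-membered ring with one sulfur and four carbons. The sulfur carries two oxygens. C3 carries a methyl group and one hydrogen, and it is a stereocentre as drawn. C7 carries a phenyl ring with a cyano group on it. C9 is a methylene between C7 and S8.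

C3 and C9 are the two carbons on S8, and they differ as drawn: one has the methyl group, the other two hydrogens. So I read the two bonds at S8 one by one.

On the right I get two molecules. The sulfur leaves with both its oxygens as `O=S=O`. The four carbons stay in one chain, `[CH2:9]=[C:7](/[CH:4]=[CH:3]/C)c1cccc(C#N)c1`. C9 becomes a methylene end. The stereocentre at C3 is gone, and the double bond at C3-C4 is drawn trans.

The step drawn here, read from left to right, is a cheletropic loss of sulfur dioxide from a 3-sulfolene to a diene.

Three things are open for me. Where along the path does the transition state lie? Do the two carbon-sulfur bonds change together or one after the other? How high is the climb?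

I fix my terms now. The level is B3LYP-D3(BJ)/def2-SVP in the gas phase and the energies are given in electronic energy, unless something else is named; a barrier is counted from the minimum at the reactant end of the path. Also, by bond order is meant the Wiberg bond order in the IAO basis, by charge the IAO charge.

I walk the path from the reactant end. My eye stays on S8 and its two distances.

At 1% of the stretch of the path in which the bonds change the electronic energy at B3LYP-D3(BJ)/def2-SVP in the gas phase is 6.6 kcal/mol above the minimum at the reactant end of the path, with C3-S8 at 1.91 Å (bond order 0.67), C9-S8 at 1.85 Å (0.72).

Next I go to the top of the climb and ask where it lies. The transition state comes at 56% of the stretch of the path in which the bonds change. Judged by how far the bond changes have come, the transition state is central. I take the same two bonds at that saddle point.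

At 56% of the stretch of the path in which the bonds change the electronic energy at B3LYP-D3(BJ)/def2-SVP in the gas phase is 18.9 kcal/mol above the minimum at the reactant end of the path, with C3-S8 at 2.47 Å (bond order 0.27), C9-S8 at 2.10 Å (0.48).

Now the height. The calculation gives a barrier in electronic energy above the minimum at the reactant end of the path at B3LYP-D3(BJ)/def2-SVP in the gas phase that comes to 18.9 kcal/mol. Beside it I set a barrier in electronic energy above the minimum at the reactant end of the path at ωB97M-V/def2-TZVP//B3LYP-D3(BJ)/def2-SVP in the gas phase that comes to 31.8 kcal/mol.

Now the sequence of the two bonds at sulfur. C3-S8 is further along than C9-S8 at the transition state. C3-S8 is half changed at 48% of the stretch of the path in which the bonds change, and C9-S8 is half changed at 62% of that stretch. How many stages does the whole path have? The path has a single stage.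

I go past the top and read the sulfur once more. Same two distances, same two bond orders.

At 76% of the stretch of the path in which the bonds change the electronic energy at B3LYP-D3(BJ)/def2-SVP in the gas phase is 14.9 kcal/mol above the minimum at the reactant end of the path, with C3-S8 at 2.69 Å (bond order 0.11), C9-S8 at 2.42 Å (0.21). At 76% of that stretch the path is not yet at its end: the energy there lies 13.7 kcal/mol above the minimum at the product end of the path. The calculation ends the step with a 1.2 kcal/mol reaction energy in electronic energy between the minima at the two ends of the path at B3LYP-D3(BJ)/def2-SVP in the gas phase. On the same geometries the more reliable ωB97M-V/def2-TZVP gives this step a reaction energy of +13.0 kcal/mol.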